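Notes to self on the fragmentation of `C[C@:5](N)([CH:7]=O)[CH2:6][CH:4]=O`. Bond bookkeeping to start with: C7-C4 forms, C5-C7 breaks, C6-C4 breaks, and C5-C6 rises to a double bond. With labels the whole thing is `C[C@:5](N)([CH:7]=O)[CH2:6][CH:4]=O>>C[C:5](N)=[CH2:6].O=[CH:4][CH:7]=O`.

Reading the reactant as drawn: C5 is the quaternary carbon. It carries a methyl group, the amino group, the aldehyde carbon C7 and the methylene carbon C6. C6 in turn carries the other aldehyde carbon, C4. So the two aldehyde carbons hang on neighbouring atoms of the chain. Both leave their carbon, and they end up joined to each other in `O=[CH:4][CH:7]=O`. What stays is `[CH2:6]=[C:5](C)N`, with the methyl and amino groups still on C5. At the saddle point the reacting atoms C4, C6, C5 and C7 form a ring of four atoms.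

The geometries (saddle point plus the minima on both sides) were optimised at B3LYP-D3(BJ)/def2-SVP; every other level is a single point on those structures. Convention for everything below: barriers are counted from the minimum at the reactant end of the path; unless something else is named they are given in electronic energy, in the gas phase, at B3LYP-D3(BJ)/def2-SVP.

Questions I want answered. How high is the barrier at the level of the geometries? What does each of the other levels give for it? How high does the product side lie? How much does the number move when the level changes?

For the level of the geometries, the calculation gives a 52.0 kcal/mol barrier in electronic energy above the minimum at the reactant end of the path at B3LYP-D3(BJ)/def2-SVP in the gas phase. Leaving the dispersion term out of the same functional, the calculation gives a 52.6 kcal/mol barrier in electronic energy above the minimum at the reactant end of the path at B3LYP/def2-SVP//B3LYP-D3(BJ)/def2-SVP in the gas phase. Next functional, and the triple-zeta basis: the calculation gives a 57.1 kcal/mol barrier in electronic energy above the minimum at the reactant end of the path at M06-2X/def2-TZVP//B3LYP-D3(BJ)/def2-SVP in the gas phase. The remaining functional in that basis yields a 57.7 kcal/mol barrier in electronic energy above the minimum at the reactant end of the path at ωB97M-V/def2-TZVP//B3LYP-D3(BJ)/def2-SVP in the gas phase.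

Now the reaction energies, same order of levels. The calculation gives a reaction energy of 16.8 kcal/mol in electronic energy between the minima at the two ends of the path at B3LYP-D3(BJ)/def2-SVP in the gas phase. The single points then give a reaction energy of 15.8 kcal/mol in electronic energy between the minima at the two ends of the path at B3LYP/def2-SVP//B3LYP-D3(BJ)/def2-SVP in the gas phase. After that come a reaction energy of 19.8 kcal/mol in electronic energy between the minima at the two ends of the path at M06-2X/def2-TZVP//B3LYP-D3(BJ)/def2-SVP in the gas phase and a reaction energy of 20.8 kcal/mol in electronic energy between the minima at the two ends of the path at ωB97M-V/def2-TZVP//B3LYP-D3(BJ)/def2-SVP in the gas phase.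

Finally the shifts of the barrier against the level of the geometries. On the dispersion term: at B3LYP-D3(BJ)/def2-SVP, in electronic energy, the D3(BJ) dispersion term moves the barrier, counted from the minimum at the reactant end of the path, by 0.5 kcal/mol, which counts as about the same. For the second functional, going from B3LYP-D3(BJ)/def2-SVP to M06-2X/def2-TZVP//B3LYP-D3(BJ)/def2-SVP, in electronic energy in the gas phase, raises the barrier, counted from the minimum at the reactant end of the path, by 5.1 kcal/mol. For the third, going from B3LYP-D3(BJ)/def2-SVP to ωB97M-V/def2-TZVP//B3LYP-D3(BJ)/def2-SVP, in electronic energy in the gas phase, raises the barrier, counted from the minimum at the reactant end of the path, by 5.7 kcal/mol.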